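`[CH:6]#[N+:2][NH-:9].COC(=O)[C:3](CO)=[CH2:8]`

The ring in which the bonds change has five atoms: C6, N2 and N9 from one molecule, C3 and C8 from the other. The first molecule, `[CH:6]#[N+:2][NH-:9]`, is a chain of three heavy atoms. C6 carries one hydrogen and is triply bonded to N2, which bears a positive formal charge; N2 is singly bonded to N9, which carries one hydrogen and bears a negative formal charge. These two hydrogens are the chain's sole substituents. The second molecule, `COC(=O)[C:3](CO)=[CH2:8]`, is an alkene, a methyl acrylate with a hydroxymethyl group on its alpha carbon. C3 is the substituted alkene carbon and holds both the methyl ester group and the hydroxymethyl group, while C8 is a methylene end with two hydrogens. In one step, each end of the three-atom chain bonds to one alkene carbon: C6-C3 forms and N9-C8 forms. In the same step, C6-N2 drops to a double bond and C3-C8 drops to a single bond. The product, `COC(=O)[C@@:3]1(CO)[CH:6]=[N:2][NH:9][CH2:8]1`, is a pyrazoline, a ring of five atoms with two adjacent nitrogens and neutral formal charges throughout. Read around the ring, the atoms run C3, C6, N2, N9, C8 and back to C3. C6 keeps its hydrogen and is now the carbon of the ring's double bond to nitrogen. N9 keeps its hydrogen and stands between N2 and C8. C8 is a ring methylene between N9 and C3. C3 is now a quaternary ring carbon and a stereocentre, bonded to C6, C8, the carbon of the methyl ester group and the carbon of the hydroxymethyl group. Both groups stay on C3 in the product, side by side on the ring carbon next to C6 and C8.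

This reaction's class has a card, which rests on 33 reactions of our own computing; each is, as drawn, a 1,3-dipolar cycloaddition of a nitrile imine to an alkene, and has a path that joins its two ends; all of them are computed here along the path that bonds the substituted carbon of the alkene to the carbon end of the dipole, and pair a nitrile imine with a 1,1-disubstituted alkene, allene, a doubly activated cyclic alkene or a doubly activated open-chain alkene; this reaction, of which the same holds, is not among them. A barrier counts from the separated molecules; all energies are electronic, at ωB97M-V/def2-TZVP//B3LYP-D3(BJ)/def2-SVP in the gas phase. Eight of ten barriers of the card lie between 3.4 kcal/mol and 11.7 kcal/mol; the median, 7.8 kcal/mol, is the estimate for this reaction. The card's test on itself: each member is left out in turn and given the median of the others; the mean absolute error is 3.2 kcal/mol, and 39% of the estimates lie within two kcal/mol. This reaction's barrier from the calculation itself is 3.8 kcal/mol. This barrier lies inside the span in which eight of ten of the card's barriers lie. The estimate missed by 4.0 kcal/mol, too high; that is larger than the card's mean error of 3.2 kcal/mol. At the saddle point, C6-C3: between 2.29 Å and 2.45 Å in eight of ten of the card's reactions, 2.35 Å in their median, which is the estimate, 2.39 Å in the calculation, 0.04 Å apart; N9-C8: between 2.18 Å and 2.43 Å in eight of ten of the card's reactions, 2.36 Å in their median, which is the estimate, 2.28 Å in the calculation, 0.08 Å apart. The estimate has the two forming bonds equally long to within 0.03 Å; in the calculation C6-C3 is the longer. As judged by how far its bonds have changed, the saddle point is early.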